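Question: how does the open chain `N/[N:1]=[C:8](N)\[CH:3]=[CH:9]\N` close to the four-membered ring `N[N:1]1[C:8](N)=[CH:3][C@H:9]1N`, where on the path does the transition state lie, and how high is the barrier?

Start with the groups as drawn. N1 carries an amino group and is doubly bonded to C8. C8 bears a second amino group and is joined by a single bond to C3. C3 is doubly bonded to C9, and C9 holds the third amino group. The chain N1, C8, C3, C9 has four atoms, so joining its ends gives a ring of four atoms. C9-N1 forms. C3-C9 drops to a single bond, C8-C3 rises to a double bond, and C8-N1 drops to a single bond. In the product C9 has four single bonds, and the ring nitrogen N1 still carries its amino group.

What would one expect from the structures alone? The forecaster reasoned, mistakenly, that the amino group on C9 pushes electron density onto that carbon (in an enamine it goes to the far carbon, here C3), so that the new bond would have to join two electron-rich centres. It reasoned that the other two amino groups feed the N1 end as well, so that, on its mistaken view of C9, no polarisation should help the ends to meet. The forecaster judged that the small ring and the lost conjugation should place the product above the reactant, and it expected a high barrier on these grounds. The forecaster inferred that a transition state leading to such a product should be late, with the ring largely closed. It thought that the shift of the double bonds would accompany the one forming bond continuously, so the path should run in one stage.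

Now the path itself, with two conventions set down beforehand. On the energies, the level is B3LYP-D3(BJ)/def2-SVP in the gas phase and the energies are given in electronic energy, unless something else is named; a barrier is counted from the minimum at the reactant end of the path. On the bonds, bond orders are Wiberg bond orders in the IAO basis.

The thing to watch is the distance between the chain ends. The calculation gives that at 1% of the stretch of the path in which the bonds change the electronic energy at B3LYP-D3(BJ)/def2-SVP in the gas phase is 34.6 kcal/mol above the minimum at the reactant end of the path, with C9-N1 at 2.52 Å (bond order 0.10).

Where is the top of the path? By the calculation, the transition state lies at 48% of the stretch of the path in which the bonds change. On its position: the blind forecast that the transition state would be late does not hold: judged by how far the bond changes have come, the transition state is central.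

How high is that top? The calculation gives a 50.3 kcal/mol barrier in electronic energy above the minimum at the reactant end of the path at B3LYP-D3(BJ)/def2-SVP in the gas phase. A second functional on the same geometries gives a 49.2 kcal/mol barrier in electronic energy above the minimum at the reactant end of the path at ωB97M-V/def2-TZVP//B3LYP-D3(BJ)/def2-SVP in the gas phase. On the height: the blind forecast of 39.0 kcal/mol for the barrier in electronic energy above the minimum at the reactant end of the path at B3LYP-D3(BJ)/def2-SVP in the gas phase came out 11.3 kcal/mol too low.

Beyond the top, look again at the ring-closing contact. The calculation gives that at 77% of the stretch of the path in which the bonds change the electronic energy at B3LYP-D3(BJ)/def2-SVP in the gas phase is 43.6 kcal/mol above the minimum at the reactant end of the path, with C9-N1 at 1.86 Å (bond order 0.68).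

What remains is the course of the bond changes. On that: the blind forecast that the path would run in one stage holds: along the path the bonds change in one stage.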